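Note to self, start with what sits on the reacting atoms in the drawn reaction: `c1ccc([C:1]#[N+:4][CH2-:6])cc1.C[C:9]#[C:7]c1ncco1>>C[C:9]1=[C:7](c2ncco2)[CH2:6][N:4]=[C:1]1c1ccccc1`. The step drawn here, read from left to right, is a 1,3-dipolar cycloaddition of a nitrile ylide to an alkyne.

Left-hand partner, the ylide: C1 carries a phenyl ring and is triple-bonded to N4, which has the formal positive charge. N4 is also bonded to C6, a methylene end with two hydrogens and the formal negative charge. The three-atom chain C1, N4, C6 has groups at its two ends and none on N4.

Right-hand partner, the alkyne: unsymmetrical, and neither alkyne carbon has a hydrogen. C9 carries a methyl group. C7 carries an oxazole ring, attached through the ring carbon that lies between the ring oxygen and the ring nitrogen.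

Two bonds form. C1-C9 joins the phenyl-bearing end of the ylide to the methyl-bearing alkyne carbon, and C6-C7 joins the methylene end to the oxazole-bearing alkyne carbon. The C9-C7 triple bond is drawn as a double bond in the product.

New in the product is a five-membered ring of C1, N4, C6, C7 and C9, with no formal charges left. The triple bond of the ylide is now a ring double bond, with the phenyl ring still on its carbon, and C6 is a ring methylene.

Both barriers are electronic energies in the gas phase, counted from the complex of the two partners, on geometries from B3LYP-D3(BJ)/def2-SVP. 11.8 kcal/mol at B3LYP-D3(BJ)/def2-SVP, 12.4 kcal/mol at ωB97M-V/def2-TZVP: this step's barrier moves by +0.6 kcal/mol between the two. For that change the class's median is +1.2 kcal/mol over 42 steps computed alike; eight of ten lie between +0.4 kcal/mol and +1.8 kcal/mol; this step lies inside that span. For a next step of this class computed alike: add the class's median to the barrier at B3LYP-D3(BJ)/def2-SVP and allow for 0.8 kcal/mol: in eight of ten or more of these steps the sum lay that near the barrier at ωB97M-V/def2-TZVP. Taken as it is, this step's barrier at B3LYP-D3(BJ)/def2-SVP misses the one at ωB97M-V/def2-TZVP by 0.6 kcal/mol; the class's median added gives a sum of 13.0 kcal/mol, 0.6 kcal/mol away: within the allowance. This step is itself among the 42 steps counted.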